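`C1CC1[N+:2](=[CH2:7])[O-:6].FC(F)C[C:8]#[CH:3]>>FC(F)C[C:8]1=[CH:3][O:6][N:2](C2CC2)[CH2:7]1`

`COC(=O)C[N+:2](=[CH2:7])[O-:6].FC(F)C[C:8]#[CH:3]>>COC(=O)C[N:2]1[CH2:7][C:8](CC(F)F)=[CH:3][O:6]1`

One class holds both reactions shown: taken from left to right as drawn, either one is a 1,3-dipolar cycloaddition of a nitrone to an alkyne.

The cyclopropyl member and the (methoxycarbonyl)methyl member share one alkyne on the left-hand side, `FC(F)C[C:8]#[CH:3]`, whose triple bond C8-C3 carries a hydrogen on C3 and a difluoroethyl chain on C8. Beside it stands a nitrone, `C1CC1[N+:2](=[CH2:7])[O-:6]` in the cyclopropyl member and `COC(=O)C[N+:2](=[CH2:7])[O-:6]` in the (methoxycarbonyl)methyl member. In each nitrone the methylene carbon C7 is double-bonded to N2, which bears a formal positive charge, and O6, attached to N2, bears a formal negative charge. The right-hand side of each reaction is a single neutral molecule built on a five-membered ring of N2, C7, C8, C3 and O6. Two bonds are new there, C7-C8 and O6-C3. C7-N2 drops to a single bond, and the triple bond C8-C3 drops to a double bond; the formal charges on N2 and O6 are gone. The one group that is changed is a cyclopropyl ring in the cyclopropyl member and, in the (methoxycarbonyl)methyl member, a methylene carbon carrying a methyl ester group. On the left-hand side this group sits on the positively charged N2 of the nitrone, on the right-hand side on the ring nitrogen N2: on both sides it stands directly on an atom whose bonds change. The ester function stands one carbon away from N2.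

Reaction energies are ranked with their signs, the more negative being the lower, and not ranked at 1.0 kcal/mol or less apart; for both members the reaction energy is taken between the separate, relaxed molecules of the two sides, right-hand side less left-hand side; the structures of reactants and products were optimised once, at B3LYP-D3(BJ)/def2-SVP, and both levels use them; the reaction energies compared are electronic ones, for the gas phase. The cyclopropyl member's reaction energy at B3LYP-D3(BJ)/def2-SVP amounts to -51.1 kcal/mol, the (methoxycarbonyl)methyl member's to -57.3 kcal/mol; the difference comes to 6.2 kcal/mol, and the lower value belongs to the (methoxycarbonyl)methyl member. The cyclopropyl member has a reaction energy of -44.0 kcal/mol at B3LYP-D3(BJ)/def2-TZVP, the (methoxycarbonyl)methyl member one of -47.1 kcal/mol; the (methoxycarbonyl)methyl member's reaction energy is the lower of the two, by 3.1 kcal/mol. Run the (methoxycarbonyl)methyl member's reaction forwards and the cyclopropyl member's backwards, on paper: the energy of that exchange is the (methoxycarbonyl)methyl member's reaction energy less the cyclopropyl member's. As the level changes, the cyclopropyl member's reaction energy shifts by +7.1 kcal/mol, the (methoxycarbonyl)methyl member's by +10.2 kcal/mol; the difference reads -6.2 kcal/mol at B3LYP-D3(BJ)/def2-SVP and -3.1 kcal/mol at B3LYP-D3(BJ)/def2-TZVP and so changes by 3.1 kcal/mol. Within the class (482 counted pairs from 461 reactions), by size, reaction energies shift by 7.5 kcal/mol in the median and differences change by 0.6 kcal/mol; eight in ten differences change by no more than 1.1 kcal/mol; a lower member can be named at B3LYP-D3(BJ)/def2-SVP in 315 pairs: at B3LYP-D3(BJ)/def2-TZVP the same member is lower in 285, the other in none, and the call is too close in 30; this pair is one of the pairs counted for the class. For one more pair from the class, no correction is applied: the difference at B3LYP-D3(BJ)/def2-SVP is taken over at B3LYP-D3(BJ)/def2-TZVP, and eight times out of ten that misses by 1.1 kcal/mol or less; the ranking is kept in 285 of 315 ranked pairs; for a single reaction energy the median shift is 7.5 kcal/mol: at least twice a difference's 0.6 kcal/mol; agreement between the two settings is counted; the accuracy of either level is a separate matter. For this pair the rule is off by 3.1 kcal/mol, a miss outside the 1.1 kcal/mol that covers eight pairs in ten; at B3LYP-D3(BJ)/def2-SVP as at B3LYP-D3(BJ)/def2-TZVP, the lower reaction energy belongs to the (methoxycarbonyl)methyl member.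

How often such an estimate holds was counted on some computed cases of the class; for further cases it may hold less often.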